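`C[C:8](=O)[CH:1](C[C:9](O)=[O:6])[OH:4]`

Ring of reacting atoms at the saddle point: six atoms, namely C8, C1, O4, H4, O6 and C9. Worth tracing on the drawn structures, `C[C:8](=O)[CH:1](C[C:9](O)=[O:6])[OH:4]>>C[C:8](=O)[C:9](O)(C[CH:1]=[O:4])[OH:6]`, to see what each one does.

In the reactant `C[C:8](=O)[CH:1]([OH:4])C[C:9](=[O:6])O`, C1 is the carbinol carbon. It carries the acetyl carbon C8, the hydroxyl oxygen O4 with H4 on it, and a methylene group that leads on to the acid carbon C9. O6 is the carbonyl oxygen of that acid. In the product `C[C:8](=O)[C:9](O)([OH:6])C[CH:1]=[O:4]` the acetyl group sits on C9, and C1 is an aldehyde carbon.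

Bond by bond. C8-C1 breaks and C9-C8 forms, so the acetyl group shifts across the methylene bridge from one carbon to the other. O4-H4 breaks and O6-H4 forms, so the proton passes from the alcohol oxygen to the acid carbonyl oxygen. C1-O4 rises to a double bond. C9-O6 drops to a single bond, which leaves C9 with two hydroxyl groups. Two bonds form and two break, all in the same step.

The saddle point and the minima on both sides were optimised at B3LYP-D3(BJ)/def2-SVP; every other level is a single point on those geometries. Convention for my own later reading: what follows is electronic energy at B3LYP-D3(BJ)/def2-SVP in the gas phase wherever nothing else is named, with each barrier counted from the minimum at the reactant end of the path.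

Questions to carry through these notes. How high is the barrier for this acyl shift with proton transfer? How does the number differ once the level is changed? What does the dispersion term contribute?

Dispersion term to begin with: at B3LYP-D3(BJ)/def2-SVP, in electronic energy, the D3(BJ) dispersion term lowers the barrier, counted from the minimum at the reactant end of the path, by 1.5 kcal/mol.

Then the shifts for the remaining levels. For this saddle point, going from B3LYP-D3(BJ)/def2-SVP to M06-2X/def2-TZVP//B3LYP-D3(BJ)/def2-SVP, in electronic energy in the gas phase, raises the barrier, counted from the minimum at the reactant end of the path, by 5.8 kcal/mol. Likewise, going from B3LYP-D3(BJ)/def2-SVP to ωB97M-V/def2-TZVP//B3LYP-D3(BJ)/def2-SVP, in electronic energy in the gas phase, raises the barrier, counted from the minimum at the reactant end of the path, by 6.3 kcal/mol.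

Now the barriers themselves, in the same order of levels: with the saddle point and the minima on both sides kept as optimised at B3LYP-D3(BJ)/def2-SVP, the barrier in electronic energy above the minimum at the reactant end of the path in the gas phase comes to 69.8 kcal/mol at B3LYP-D3(BJ)/def2-SVP, 71.3 kcal/mol at B3LYP/def2-SVP, 75.6 kcal/mol at M06-2X/def2-TZVP and 76.1 kcal/mol at ωB97M-V/def2-TZVP.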